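In `C[C:3]#[N+:2][O-:6]` a methyl group sits on C3, and C3 is joined by a triple bond to N2, which bears a positive formal charge. O6, bonded to N2, bears the negative one, and neither N2 nor O6 carries any further group. In `COC[C:8]#[CH:1]` a methoxymethyl group sits on C8, and C8 is joined by a triple bond to C1, the terminal carbon, which carries a single hydrogen.

The reaction as drawn is `C[C:3]#[N+:2][O-:6].COC[C:8]#[CH:1]>>COC[c:8]1[c:3](C)[n:2][o:6][cH:1]1`. The step drawn here, read from left to right, is a 1,3-dipolar cycloaddition of a nitrile oxide to an alkyne.

Reading the labels across the arrow, two bonds form, C3-C8 and O6-C1. The product as drawn holds a five-membered ring with no formal charges left. C3, N2 and O6 enter that ring from `C[C:3]#[N+:2][O-:6]`, C8 and C1 from `[CH:1]#[C:8]COC`. In the ring N2 stands between C3 and O6, and C1 keeps its hydrogen next to O6. The methyl group stays on C3 and the methoxymethyl group stays on C8, so the two groups end up on neighbouring ring atoms.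

The drawing gives no height for the climb and no place for the transition state along the path. Those take a calculation. Here the level is B3LYP-D3(BJ)/def2-SVP in the gas phase, energies are told in electronic energy and a barrier is measured from the complex of the two partners, save where something else is named. The bond orders are of Wiberg's kind, in the IAO basis and the charges are IAO charges. Along the path the bonds change in one stage.

The atoms to watch are the two pairs that must bond. For C3-C8 and O6-C1, at 1% of the stretch of the path in which the bonds change, the electronic energy at B3LYP-D3(BJ)/def2-SVP in the gas phase is 11.5 kcal/mol above the complex of the two partners, with C3-C8 at 2.57 Å (bond order 0.06), O6-C1 at 2.48 Å (0.07).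

Where does the transition state lie? 26% of the stretch of the path in which the bonds change lies before the transition state. Judged by how far the bond changes have come at the transition state, 20% on average (under 40% early, over 60% late), the transition state is early; the per cent of the stretch says where it lies on the way, which is another measure.

How high is the climb to it? The calculation gives a 17.4 kcal/mol barrier at B3LYP-D3(BJ)/def2-SVP in the gas phase, in electronic energy, above the complex of the two partners, set beside a 19.9 kcal/mol barrier at ωB97M-V/def2-TZVP//B3LYP-D3(BJ)/def2-SVP in the gas phase, in electronic energy, above the complex of the two partners.

C3 and C8 are the two carbons that carry the methyl and methoxymethyl groups, and C1 is the carbon that faces O6 across the new ring bond. For C3-C8 and O6-C1 once more, at 48% of the stretch of the path in which the bonds change, the electronic energy at B3LYP-D3(BJ)/def2-SVP in the gas phase is 7.5 kcal/mol above the complex of the two partners, with C3-C8 at 1.95 Å (bond order 0.62), O6-C1 at 2.07 Å (0.50).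

The path goes on beyond the point at 48% of that stretch: the energy there is still 81.3 kcal/mol above the minimum at the product end of the path. For the step as a whole the calculation finds a -73.8 kcal/mol reaction energy at B3LYP-D3(BJ)/def2-SVP in the gas phase, in electronic energy, between the minima at the two ends of the path.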